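Look at the groups on the reacting atoms in `Fc1ccc([C:2]#[N+:4][O-:5])cc1.CC(=O)[C:1]#[CH:3]>>CC(=O)[c:1]1[o:5][n:4][c:2](-c2ccc(F)cc2)[cH:3]1`. C2 carries the para-fluorophenyl ring and is bonded to N4, and N4 carries O5. On the alkyne, C1 carries the acetyl group, while C3 carries only a hydrogen. As drawn, from left to right, this step is a 1,3-dipolar cycloaddition of a nitrile oxide to an alkyne. Which bonds have to form? Two: C2-C3 and O5-C1. The product ring has five atoms: C1, O5, N4, C2 and C3.

What should you make of the groups? The forecaster reasoned that the acetyl group lowers the alkyne's empty orbital and polarizes it. It argued that this should speed the addition. The forecaster thought that an alkyne must bend more at the transition state than a comparable alkene. It judged that the ketone compensates for that bending. And the energy of the whole step? The forecaster reasoned that two pi bonds are traded for two new sigma bonds. It expected extra stabilization from the new ring, with the acetyl and aryl groups conjugated to it. It concluded that the reaction energy should be strongly negative.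

Now you need a convention for the count. The setting, unless another is named: electronic energy, ωB97M-V/def2-TZVP//B3LYP-D3(BJ)/def2-SVP, the gas phase, with a barrier measured from the separated molecules. How high is the climb, then? The calculation arrives at a barrier of 11.8 kcal/mol at ωB97M-V/def2-TZVP//B3LYP-D3(BJ)/def2-SVP in the gas phase, in electronic energy, above the separated molecules. The blind forecast of 12.0 kcal/mol for the barrier in electronic energy above the separated molecules at ωB97M-V/def2-TZVP//B3LYP-D3(BJ)/def2-SVP in the gas phase proved 0.2 kcal/mol too high, which counts as a hit.

Can you start the count somewhere else? Yes, the two partners also meet in a complex. Counting from there, you reach a barrier of 19.0 kcal/mol at ωB97M-V/def2-TZVP//B3LYP-D3(BJ)/def2-SVP in the gas phase, in electronic energy, above the complex of the two partners. How far apart do the two zeros lie? You can read that gap on the level that supplied the geometries. Counted from the complex of the two partners the barrier in electronic energy at B3LYP-D3(BJ)/def2-SVP in the gas phase is 9.7 kcal/mol higher than counted from the separated molecules. The depth of the complex is no sharp number here: in a double-zeta basis close partners borrow each other's basis functions, and that lowers both the complex and the transition state by a few kcal/mol against the separated molecules.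

Now keep the geometries and change the level. On the geometries optimised at B3LYP-D3(BJ)/def2-SVP, the saddle point's and those of the minima on both sides, the barrier in electronic energy above the separated molecules in the gas phase comes to 7.1 kcal/mol at B3LYP-D3(BJ)/def2-SVP, 13.0 kcal/mol at M06-2X/6-311+G(d,p), 10.8 kcal/mol at M06-2X/6-31G(d), 9.1 kcal/mol at PBE0-D3(BJ)/def2-TZVP and 11.8 kcal/mol at ωB97M-V/def2-TZVP. What does each shift look like against the geometry's own level? Start with the largest shift: from B3LYP-D3(BJ)/def2-SVP to M06-2X/6-311+G(d,p)//B3LYP-D3(BJ)/def2-SVP the barrier, counted from the separated molecules, rises by 5.9 kcal/mol; both barriers are in electronic energy in the gas phase. Next, from B3LYP-D3(BJ)/def2-SVP to M06-2X/6-31G(d)//B3LYP-D3(BJ)/def2-SVP the barrier, counted from the separated molecules, rises by 3.7 kcal/mol; both barriers are in electronic energy in the gas phase. Finally, from B3LYP-D3(BJ)/def2-SVP to PBE0-D3(BJ)/def2-TZVP//B3LYP-D3(BJ)/def2-SVP the barrier, counted from the separated molecules, rises by 2.0 kcal/mol; both barriers are in electronic energy in the gas phase.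

Where does the step lead? The step has a -88.0 kcal/mol reaction energy at ωB97M-V/def2-TZVP//B3LYP-D3(BJ)/def2-SVP in the gas phase, in electronic energy, between the separate, relaxed molecules of the two sides. The blind forecast of -72.0 kcal/mol for the reaction energy in electronic energy between the separate, relaxed molecules of the two sides at ωB97M-V/def2-TZVP//B3LYP-D3(BJ)/def2-SVP in the gas phase proved 16.0 kcal/mol too high. The path has a -80.7 kcal/mol reaction energy at ωB97M-V/def2-TZVP//B3LYP-D3(BJ)/def2-SVP in the gas phase, in electronic energy, between the minima at the two ends of the path. The geometry level gives a -75.6 kcal/mol reaction energy at B3LYP-D3(BJ)/def2-SVP in the gas phase, in electronic energy, between the minima at the two ends of the path.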